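`COCC[S:3]C.C[CH2:7][Cl:5]`

Let us begin with what sits on the reacting atoms. S3 carries a methyl group and a methoxyethyl chain, and the oxygen of that chain stands two carbons away from S3. C7 is a methylene carbon that bears a methyl group and the chlorine Cl5. On the board the whole change reads `COCC[S:3]C.C[CH2:7][Cl:5]>>COCC[S@@+:3](C)[CH2:7]C.[Cl-:5]`. Two bonds are on our list: S3-C7 forms and C7-Cl5 breaks. On the right-hand side S3 has three carbon neighbours and a positive formal charge, and Cl5 stands alone as chloride. As drawn, from left to right, this step is a bimolecular alkylation of a sulfide by an alkyl halide to a sulfonium salt.

Before any number goes up, we take the forecast that was made from these structures alone. The forecaster pictured one smooth passage through a single stage. The forecaster reasoned that two neutral partners going over to a cation and an anion should pay for that separation of charge in the barrier. The forecaster judged chloride a mediocre leaving group, so C7-Cl5 would have to stretch before Cl5 could depart. From that the forecaster expected a late transition state, shifted toward the product side. The forecaster inferred that C7-Cl5 would change before S3-C7 along the path.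

Now we walk along the path from the reactant end. Energies are given in electronic energy at B3LYP-D3(BJ)/ma-def2-SVP (with p functions on hydrogen) in a conductor-like polarizable continuum model of acetonitrile and a barrier is counted from the complex of the two partners, unless something else is named; the geometries were optimised in that medium too. Charges are IAO charges and bond orders are Wiberg bond orders in the IAO basis.

We put our finger on C7 and the two atoms that compete for it, S3 and Cl5. 26% of the way along the stretch of the path in which the bonds change, the electronic energy at B3LYP-D3(BJ)/ma-def2-SVP (with p functions on hydrogen) in a conductor-like polarizable continuum model of acetonitrile lies 14.2 kcal/mol above the complex of the two partners; S3-C7 measures 2.76 Å (bond order 0.15), C7-Cl5 measures 2.20 Å (0.67).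

Where does the transition state lie? The transition state comes at 48% of the stretch of the path in which the bonds change. The calculation gives a 25.7 kcal/mol barrier in electronic energy above the complex of the two partners at ωB97M-V/def2-TZVP//B3LYP-D3(BJ)/ma-def2-SVP (with p functions on hydrogen) in a conductor-like polarizable continuum model of acetonitrile. Beside that stands a 17.8 kcal/mol barrier in electronic energy above the complex of the two partners at B3LYP-D3(BJ)/ma-def2-SVP (with p functions on hydrogen) in a conductor-like polarizable continuum model of acetonitrile. The blind forecast of 27.0 kcal/mol for the barrier in electronic energy above the complex of the two partners at B3LYP-D3(BJ)/ma-def2-SVP (with p functions on hydrogen) in a conductor-like polarizable continuum model of acetonitrile proved 9.2 kcal/mol too high. As for the position of this saddle point, the blind forecast that the transition state would be late does not hold: at the transition state the two forming and breaking bonds stand, on average, at 49% of their change in bond order; under 40% counts as early and over 60% as late, so it is central; the per cent of the stretch measures something else, the place on the way.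

Do S3-C7 and C7-Cl5 change together or one after the other? C7-Cl5 reaches half of its change at 41% of the stretch of the path in which the bonds change, and S3-C7 reaches half of its change at 57% of that stretch. The blind forecast that C7-Cl5 would change before S3-C7 along the path has the numbers leaning in its favour: they put C7-Cl5 ahead, though not by enough on every measure for a firm call.

And the shape of the whole path? The forecast that the path would run in one stage holds: the path has a single stage.

We turn to S3-C7 and C7-Cl5 once more, on the far side of the saddle point. 96% of the way along the stretch of the path in which the bonds change, the electronic energy at B3LYP-D3(BJ)/ma-def2-SVP (with p functions on hydrogen) in a conductor-like polarizable continuum model of acetonitrile lies 4.0 kcal/mol above the complex of the two partners; S3-C7 measures 2.02 Å (bond order 0.86), C7-Cl5 measures 2.91 Å (0.05). The point at 96% of that stretch is not the path's end: its energy stands 10.5 kcal/mol above the minimum at the product end of the path. For the whole path we have a -6.5 kcal/mol reaction energy in electronic energy between the minima at the two ends of the path at B3LYP-D3(BJ)/ma-def2-SVP (with p functions on hydrogen) in a conductor-like polarizable continuum model of acetonitrile.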